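The chloro member as drawn: `C[C:1]1=[C:9](Cl)[CH2:8][C:4](=[O:6])[CH2:7]1>>C[C:1]([C:9](Cl)=[CH2:8])=[CH2:7].[C-:4]#[O+:6]`. The bromo member as drawn: `C[C:1]1=[C:9](Br)[CH2:8][C:4](=[O:6])[CH2:7]1>>C[C:1]([C:9](Br)=[CH2:8])=[CH2:7].[C-:4]#[O+:6]`.

One class holds both reactions shown: taken from left to right as drawn, either one is a cheletropic loss of carbon monoxide from a cyclic ketone to a diene.

One atom changes between the two: chlorine on C9 in the chloro member, bromine on C9 in the bromo member. On the left of each stands a single molecule, a five-membered ring of C1, C9, C8, C4 and C7, with a double bond between C1 and C9 and the ketone carbon C4 doubly bonded to O6. On the right stand two molecules: the open-chain diene, and carbon monoxide made up of C4 and O6. Gone on the right-hand side are C8-C4 and C7-C4. C8-C9 and C1-C7 each rise to a double bond, C9-C1 drops to a single bond, and C4-O6 rises to a triple bond. The halogen sits on C9 on both sides: on an atom whose bonds change, and next to C8, one end of the broken C8-C4.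

Reactants and products keep the structures optimised at B3LYP-D3(BJ)/def2-SVP, at whichever level their energy is computed; gas phase and electronic energy are common to the four reaction energies; both reaction energies are defined alike: the difference between the separate, relaxed molecules of the two sides, with the left-hand side subtracted; reaction energies are ranked with their signs, the more negative being the lower, and not ranked at 1.0 kcal/mol or less apart.

The reaction energies at M06-2X/def2-TZVP are 25.0 kcal/mol (the chloro member) and 27.0 kcal/mol (the bromo member): the chloro member is lower in reaction energy by 2.0 kcal/mol.

At ωB97M-V/def2-TZVP, 26.5 kcal/mol is computed as the reaction energy of the chloro member, 28.0 kcal/mol as that of the bromo member; the difference comes to 1.5 kcal/mol, and the lower value belongs to the chloro member.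

The difference, the bromo member's reaction energy less the chloro member's, is itself a reaction energy: that of a formal exchange, the bromo member's reaction run forwards and the chloro member's run backwards.

Between M06-2X/def2-TZVP and ωB97M-V/def2-TZVP the shifts in reaction energy are +1.5 kcal/mol for the chloro member, +1.0 kcal/mol for the bromo member; the difference between the two changes by 0.5 kcal/mol, from +2.0 kcal/mol to +1.5 kcal/mol.

In this class, where 320 pairs of 264 reactions are counted, by size, reaction energies shift by 1.8 kcal/mol in the median and differences change by 0.3 kcal/mol; eight in ten differences change by no more than 0.5 kcal/mol; a lower member can be named at M06-2X/def2-TZVP in 173 pairs: at ωB97M-V/def2-TZVP the same member is lower in 154, the other in none, and the call is too close in 19; this pair is one of the pairs counted for the class.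

In the case of one more pair from this class, no correction is applied: the difference at M06-2X/def2-TZVP is taken over at ωB97M-V/def2-TZVP, and eight times out of ten that misses by 0.5 kcal/mol or less; the ranking is kept in 154 of 173 ranked pairs; a difference changes by 0.3 kcal/mol in the median, a reaction energy on its own shifts by 1.8 kcal/mol: at least twice as much; the 0.5 kcal/mol reflects how the differences scatter, not how accurate either level is.

In this pair the difference changes by 0.5 kcal/mol, within the rule's 0.5 kcal/mol; and the chloro member keeps the lower reaction energy from M06-2X/def2-TZVP to ωB97M-V/def2-TZVP.

How often such an estimate holds was counted on some computed cases of the class; for further cases it may hold less often.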